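`C1[C@@H](c2ccc(c(OC[CH:4]=[CH2:3])[c:7]2)Oc2ccccc2)CN=C1c1ccc(cc1)C`

The bond to be made is C3-C7, in the step `C1[C@@H](c2ccc(c(OC[CH:4]=[CH2:3])[c:7]2)Oc2ccccc2)CN=C1c1ccc(cc1)C>>c1c(ccc(C)c1)C1=NC[C@H](c2[c:7]3[CH2:3][CH:4]COc3c(Oc3ccccc3)cc2)C1`. No bond is drawn as breaking, and C3-C4 falls to a single bond. As drawn, the step is a six-membered ring closure by an aryl radical on an allyl group.

In the reactant, C7 is the ring carbon with the unpaired electron. One of its ring neighbours carries the oxygen of the allyl group, and the other carries the five-membered ring with the carbon-nitrogen double bond. The phenoxy group stands on the next ring carbon beyond the oxygen-bearing one. Within the allyl group, C3 is the terminal methylene carbon, while C4 is bonded to the methylene carbon attached to oxygen. The drawn product has C3 bonded to C7, and the unpaired electron has moved to C4, inside the new ring. The five-membered ring and the phenoxy group are unchanged as drawn.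

Three questions are open. How far apart are C3 and C7 at the transition state? How much of its double-bond length has C3-C4 given up there? And how high is the barrier to this closure?

The reactant has a C3-C4 length of 1.32 Å in the path's first minimum. The transition state shows C3-C7 measuring 2.29 Å at the saddle, alongside C3-C4 at 1.35 Å at the saddle. The optimised product has C3-C7 at 1.52 Å at the product end of the path, alongside C3-C4 at 1.49 Å at the end of the path.

A neural network potential named OrbMol v2 yielded both energies and geometries. For the energies, barriers count from the path's first minimum, in gas-phase electronic energy. For this ring closure the computation yields a barrier that comes to 7.6 kcal/mol. Where the step finishes is given by a reaction energy that comes to -34.2 kcal/mol from the first minimum to the last. The path was traced from one initial conformer. The potential was trained to match ωB97M-V in def2-TZVPD.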